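The reaction as drawn is `C1CC1[N+:8](=[CH2:3])[O-:1].C/[CH:9]=[N:6]/C>>C[C@@H:9]1[CH2:3][N:8](C2CC2)[O:1][N:6]1C`, and the groups at its reacting atoms can be read straight off it: a cyclopropyl group on N8, a methyl group on C9 and another methyl group on N6, while C3 is a bare methylene end.

As drawn, from left to right, this step is a 1,3-dipolar cycloaddition of a nitrone to an imine.

This way round is one of two ways in which these two partners could add; calculation alone does not settle which way such partners take in an experiment.

The left side has two molecules. One is the nitrone `[CH2:3]=[N+:8]([O-:1])C1CC1`: N8 carries a positive charge and is double-bonded to C3, and O1 is bonded to N8 and carries a negative charge. The other is the imine `C/[CH:9]=[N:6]/C`, in which C9 carries one hydrogen and is double-bonded to N6. The right side is one molecule, `C[C@@H:9]1[CH2:3][N:8](C2CC2)[O:1][N:6]1C`, a saturated five-membered ring of two carbons, two nitrogens and one oxygen. Two bonds are new: C3-C9 forms between the methylene carbon of the nitrone and the imine carbon, and O1-N6 forms between the nitrone oxygen and the imine nitrogen. C3-N8 drops to a single bond, and C9-N6 drops to a single bond. The ring runs C9, C3, N8, O1, N6 and back to C9, with O1 between the two nitrogens. The product is drawn with no formal charges. C9 is bonded to C3, N6, its methyl group and one hydrogen, and it is drawn as a stereocentre with a defined configuration.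

Reaction energies are differences between the separate, relaxed molecules of the two sides; only the level of the energy changes: the geometries are those of B3LYP-D3(BJ)/def2-SVP; the energies are electronic, in the gas phase.

This step's reaction energy reads 3.3 kcal/mol at B3LYP-D3(BJ)/def2-SVP and 9.1 kcal/mol at B3LYP-D3(BJ)/def2-TZVP, a shift of +5.8 kcal/mol.

Within the class, over 73 counted steps, the same change of level shifts the reaction energy by +7.7 kcal/mol in the median, by +6.9 kcal/mol to +9.6 kcal/mol in eight of ten; this step is not among those counted; it lies under that span.

With a further step of this class in hand, the class's rule gives its reaction energy at B3LYP-D3(BJ)/def2-TZVP as the one at B3LYP-D3(BJ)/def2-SVP plus 7.7 kcal/mol, allowing 1.9 kcal/mol, that span's farthest reach from its median; it is the shift's spread that the margin measures: how near either level comes to the true value is another matter.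

On this step: 3.3 kcal/mol plus 7.7 kcal/mol gives 11.0 kcal/mol; the calculation at B3LYP-D3(BJ)/def2-TZVP has 9.1 kcal/mol; the difference, 1.9 kcal/mol, is inside the margin; a step beyond the span's end nearer the median can still lie inside the margin, which is the span's longer side.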